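The forecaster could see the structures, the bonds that change, the level and the medium, and it could see no number of the calculation. The reaction as drawn is `C[CH:6]1C[C:7]1(C)[CH3:2].N[N:9]=[O:5]>>C[CH:6](C[C:7](C)=[CH2:2])[N:9](N)[OH:5]`. Partner A is `C[CH:6]1C[C:7]1(C)[CH3:2]`, which bears C2, H2, C6 and C7, and partner B is `N[N:9]=[O:5]`, which bears O5 and N9.

Read the drawing from left to right. Partner A is a three-membered ring of carbon atoms. C6 carries one methyl group and C7 carries two, and C2 is one of those two methyl carbons, with H2 on it. The third ring atom is a plain methylene. Partner B has an amino group on N9, and N9 is joined to O5 by a double bond. In the product the ring is gone: C6 carries N9, O5 carries the former H2, and C7 and C2 make a methylene end. C6-N9 and H2-O5 form, while C7-C6 and C2-H2 break. C7-C2 rises to a double bond and N9-O5 drops to a single bond. At the transition state the reacting atoms form a ring of six atoms: C6, N9, O5, H2, C2 and C7.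

The forecaster reasoned that all of this would happen in one cyclic shift, with the ring bond C7-C6 doing the job of the double bond in an ordinary ene reaction. It expected the two alkyl groups on C7 to help, since they should support the charge or radical character there as the ring bond opens. It also expected the amino group to hurt, since its lone pair should feed into the nitrogen-oxygen double bond and make N9 a weaker attacker. The forecaster argued that breaking a single bond should cost more than breaking the double bond of an ordinary ene partner, and that the ring bond would need real stretching before the ring could open. The forecaster concluded that the barrier would stand above that of a usual ene reaction of a nitroso group. At the saddle point the ring bond should be strongly stretched. The hydrogen H2 should be caught in mid-transfer, with H2-O5 only partly made. The forecaster judged that bond breaking would be further on than bond making, and that the transition state would be central.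

Now the molecules as computed. The level is ωB97M-V/def2-TZVP//B3LYP-D3(BJ)/def2-SVP in the gas phase and the energies are given in electronic energy, unless something else is named; a barrier is counted from the complex of the two partners. What does it cost to bend each molecule into its shape at the saddle point? The electronic distortion energy of partner A at B3LYP-D3(BJ)/def2-SVP in the gas phase, 63.3 kcal/mol, is larger than that of partner B, 9.3 kcal/mol. Contact between the two bent molecules brings an electronic interaction energy of -17.9 kcal/mol between the two distorted partners at the transition state at B3LYP-D3(BJ)/def2-SVP in the gas phase. For the overall change the calculation finds a -0.5 kcal/mol reaction energy in electronic energy between the minima at the two ends of the path at ωB97M-V/def2-TZVP//B3LYP-D3(BJ)/def2-SVP in the gas phase. How high is the pass itself? Keeping the structures of the saddle point and of the minima on both sides as B3LYP-D3(BJ)/def2-SVP gave them, the barrier in electronic energy above the complex of the two partners in the gas phase is 59.7 kcal/mol at B3LYP-D3(BJ)/def2-SVP, 72.0 kcal/mol at M06-2X/def2-TZVP and 72.2 kcal/mol at ωB97M-V/def2-TZVP. The blind forecast of 37.0 kcal/mol for the barrier in electronic energy above the complex of the two partners at ωB97M-V/def2-TZVP//B3LYP-D3(BJ)/def2-SVP in the gas phase lies 35.2 kcal/mol under the calculated value.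

Look at the ring bond next. The optimised structures show C7-C6 at 1.52 Å at the reactant end of the path and C7-C6 at 2.27 Å at the transition state. The forecast of 2.15 Å for C7-C6 is 0.12 Å shorter than the calculated value and counts as a hit.

Then the travelling hydrogen. On its carbon side the path has C2-H2 at 1.10 Å at the reactant end of the path and C2-H2 at 1.18 Å at the transition state. On its oxygen side come H2-O5 at 0.98 Å at the product end of the path and H2-O5 at 1.55 Å at the transition state. The forecast of 1.35 Å for H2-O5 is 0.20 Å shorter than the calculated value. The new carbon-nitrogen bond has C6-N9 at 1.47 Å at the product end of the path and C6-N9 at 1.98 Å at the transition state.

How far has each bond come by the saddle point? The charges are IAO charges and the bond orders are of Wiberg's kind, in the IAO basis, at B3LYP-D3(BJ)/def2-SVP. Between the partners, partner A has given up 0.29 e of charge at the transition state, and partner B has taken up 0.29 e of charge at the transition state. For the two heavy-atom bonds, C7-C6 has made 73% of its change in bond order at the transition state, and C6-N9 has made 54% of its change in bond order. For the two bonds around the hydrogen, C2-H2 has made 27% of its change in bond order, and H2-O5 has made 23% of its change in bond order. The two bonds that change order show a bond order of 1.22 for C7-C2 and a bond order of 1.36 for N9-O5. Along the path C7-C6 changes before C2-H2. Along the path the bonds change in one stage. On average the four forming and breaking bonds stand at 44% of their change in bond order at the transition state. The blind forecast that the transition state would be central holds: the saddle point is central.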